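I begin with what stays put. The substrate is the same in both reactions: `CO[c:3]1[cH:4][cH:8]ccc1-c1cc(Nc2ccc(C)c(NS(C)(=O)=O)c2)ncn1`. One benzene ring carries a methoxy group on C3. The carbon next to C3 on the other side from C4 holds a six-membered ring with two nitrogen atoms. The site of attack is the same too: C4, the ring carbon between C3 and C8. A neural network potential, OrbMol v2, did the calculation.

Now I write out the two reactions. With the trifluoromethyl radical I have `CO[c:3]1c(-c2cc(Nc3ccc(C)c(NS(C)(=O)=O)c3)ncn2)cc[cH:8][cH:4]1.F[C:5](F)F>>CO[C:3]1C(c2cc(Nc3ccc(C)c(NS(C)(=O)=O)c3)ncn2)=CC=[CH:8][C@H:4]1[C:5](F)(F)F`. With the methyl radical I have `CO[c:3]1c(-c2cc(Nc3ccc(C)c(NS(C)(=O)=O)c3)ncn2)cc[cH:8][cH:4]1.[CH3:5]>>CO[C:3]1C(c2cc(Nc3ccc(C)c(NS(C)(=O)=O)c3)ncn2)=CC=[CH:8][C@H:4]1[CH3:5]`. In each, one bond forms, C4-C5. C3-C4 and C4-C8 each drop to a single bond. In each product, C4 bears a hydrogen atom and the new group, and C3 is drawn as the radical centre.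

What differs is the partner alone. C5 carries three fluorine atoms in one member and three hydrogen atoms in the other. Of the reacting atoms, C5 is the one that belongs to the change. C3, C4 and C8 sit in the substrate.

I put the open points as questions. How high is each barrier? How long is C4-C5 at each transition state? What is each reaction energy?

I need energies now. For these, all is gas phase and electronic energy, with the separated molecules as the zero, save where noted. I take the barrier next, and from the trifluoromethyl radical member to the methyl radical member the barrier goes up by 6.7 kcal/mol, from 1.8 kcal/mol to 8.5 kcal/mol. Each barrier comes from one starting conformer only. The energy of the separated reactants was raised by four tenths of a kcal/mol, a correction fitted to DFT for this class.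

Now the two transition states. The one bond that forms is C4-C5, and I look at it in each member. C4-C5 at the transition state of the trifluoromethyl radical member, 2.18 Å, and that bond at the transition state of the methyl radical member, 2.18 Å, are about the same.

One question remains, the energy of each step as a whole. I set the two members side by side, and the reaction energy between the separate, relaxed molecules of the two sides for the methyl radical member, -15.3 kcal/mol, is higher than that for the trifluoromethyl radical member, -23.0 kcal/mol. The potential stands in for ωB97M-V/def2-TZVPD.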